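On seeing `Clc1ccc([C@@H]2CC[C@@H]([N:7](CCC[CH2:3][Br:4])Cc3cccc4ccccc34)c3ccccc32)cc1Cl>>Clc1ccc([C@@H]2CC[C@@H]([N+:7]3(Cc4cccc5ccccc45)CCC[CH2:3]3)c3ccccc32)cc1Cl.[Br-:4]`, the forecaster reasoned that two neutral groups would become a separated cation and anion with nothing around them to ease the charges. In kind, the step is a ring closure in which an amine expels bromide from its own chain. The drawing shows N7 bearing three carbon groups: the four-carbon chain, the naphthylmethyl group and a carbon of the fused ring system. C3 stands at the far end of the chain and carries Br4. N7-C3 forms and C3-Br4 breaks. The product `Clc1ccc([C@@H]2CC[C@@H]([N+]3(Cc4cccc5ccccc45)CCCC3)c3ccccc32)cc1Cl` holds a new five-membered ring, and `[Br-]` stands beside it as the bromide ion.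

The forecaster expected the only relief to come from within the molecule. The naphthyl and dichlorophenyl groups should ease the cation somewhat, and the hydrogens of the chain and the ring should ease the departing bromide through close contacts. The tether should bend the approach of the nitrogen away from a straight line, and that should add some cost. The large groups on the nitrogen should make the forming quaternary centre harder to build, while the primary carbon should stay open to attack. The forecaster judged the nitrogen a reasonably good donor, and it thought the substituents slightly electron-withdrawing. From these points the forecaster inferred one figure for the barrier. The forecaster reasoned that costly charge separation would make the transition state late. It expected the bond to bromine to be strongly stretched there, and it expected the new bond to be fairly short, though short of its final length.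

The neural network potential OrbMol v2 gave both energies and geometries. Gas-phase electronic energy is meant, counted from the path's first minimum, except where stated. This ring closure comes out with a 27.3 kcal/mol barrier. The blind forecast of 23.0 kcal/mol for the barrier proved 4.3 kcal/mol too low. The energy balance of the step is a reaction energy of 13.1 kcal/mol between the minima at either end, with the products together as an ion pair. One initial conformer lies behind the barrier.

Next come the two changing bonds. GFN2-xTB provided the bond orders, of Wiberg's kind. The saddle point has an N7-C3 bond order of 0.37 at the transition state and a C3-Br4 bond order of 0.52. On the bromine side, the reactant has C3-Br4 at 1.95 Å at the reactant end of the path. The saddle point has C3-Br4 of length 2.52 Å in the transition state. The forecast of 2.55 Å for C3-Br4 was 0.03 Å too long. For the new bond, the product has an N7-C3 separation of 1.53 Å at the path's end. The saddle point has an N7-C3 distance of 1.99 Å in the transition structure. The forecast of 2.08 Å for N7-C3 was 0.09 Å too long. The potential approximates ωB97M-V with def2-TZVPD. The uphill reaction energy belongs to the gas phase. A polar solvent stabilises the ammonium and bromide ions, and there such a ring closure runs downhill.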